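In `[N-:2]=[N+:3]=[O:5].C[C:7]#[C:1]c1ccco1>>C[c:7]1[n:2][n:3][o:5][c:1]1-c1ccco1` the bonds to be made are O5-C1 and N2-C7. The step drawn here, read from left to right, is a 1,3-dipolar cycloaddition of nitrous oxide to an alkyne. On the left, nitrous oxide `[N-:2]=[N+:3]=[O:5]` is a chain of three atoms: N2 at one end carries the formal negative charge, N3 in the middle carries the formal positive charge, and O5 at the other end is double-bonded to N3. Its partner `C[C:7]#[C:1]c1ccco1` holds the carbon-carbon triple bond C1-C7. C7 bears a methyl group, and C1 bears a furan ring, attached through the ring carbon next to the furan oxygen. Neither C1 nor C7 carries a hydrogen. On the right, `C[c:7]1[n:2][n:3][o:5][c:1]1-c1ccco1` has no formal charges. Its new ring runs O5, N3, N2, C7, C1 and back to O5. In that ring the furan-bearing carbon is bonded to oxygen and the methyl-bearing carbon to nitrogen. No link between two atoms is gone from the drawing: the triple bond C1-C7 ends as a ring bond, and the double bonds O5-N3 and N3-N2 end as ring bonds as well. The product carries two five-membered rings, joined by one carbon-carbon bond. All energies are electronic energies in the gas phase; the geometries come from B3LYP-D3(BJ)/def2-SVP and stay the same at both levels; each reaction energy is taken between the separate, relaxed molecules of the two sides. For this step the calculation gives a reaction energy of -44.4 kcal/mol at B3LYP-D3(BJ)/def2-SVP and of -38.6 kcal/mol at B3LYP-D3(BJ)/def2-TZVP; that is a shift of +5.8 kcal/mol. In this class, with 119 steps counted, the median shift is +5.8 kcal/mol, with eight of ten between +5.3 kcal/mol and +6.3 kcal/mol; this step, one of those counted, lies inside that span. On a further step of the class, the class's rule gives that step's reaction energy at B3LYP-D3(BJ)/def2-TZVP as the one at B3LYP-D3(BJ)/def2-SVP plus 5.8 kcal/mol, allowing 0.5 kcal/mol, that span's farthest reach from its median; the margin tells how well the one level can stand in for the other in this class, not how accurate either is. On this step -44.4 kcal/mol plus 5.8 kcal/mol gives -38.6 kcal/mol, which is the value computed at B3LYP-D3(BJ)/def2-TZVP to the tenth; the rule aside, 5.8 kcal/mol separates the value at B3LYP-D3(BJ)/def2-SVP from the value at B3LYP-D3(BJ)/def2-TZVP.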